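`C[S:3]Cc1cc(F)cc(F)c1.C[CH:6](C)[Cl:4]`

Look first at the two molecules as drawn. Sulfur S3 carries a methyl group and a methylene group, and that methylene links it to a benzene ring with two fluorine atoms. The carbon C6 carries two methyl groups, one hydrogen and the chlorine Cl4. Here is the whole step: `C[S:3]Cc1cc(F)cc(F)c1.C[CH:6](C)[Cl:4]>>C[S@@+:3](Cc1cc(F)cc(F)c1)[CH:6](C)C.[Cl-:4]`. As drawn, from left to right, this step is a bimolecular alkylation of a sulfide by an alkyl halide to a sulfonium salt. What changes? S3-C6 forms and C6-Cl4 breaks. Both molecules on the left are neutral as drawn, and on the right you see a positive charge on sulfur and a free chloride anion.

What would you expect from the structures alone? The forecaster pictured the sulfur lone pair attacking C6 from the back side. The forecaster reasoned that the two fluorine atoms would make the sulfur a poorer donor, and that this should raise the barrier a little. The forecaster argued that the two methyl groups on C6 would get in the way of that approach, and that this should raise the barrier further. A sulfide should be only a moderate nucleophile, and a sulfonium cation should be costly to build. The forecaster judged that trading the carbon-chlorine bond for a sulfur-carbon bond would bring little gain, even in a polar medium. The forecaster concluded that the barrier would be pushed up, and that the separated ions would lie above the separated neutral molecules.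

So how high is the barrier? What follows is electronic energy at ωB97M-V/def2-TZVP on geometries from B3LYP-D3(BJ)/ma-def2-SVP (with p functions on hydrogen) in a conductor-like polarizable continuum model of acetonitrile wherever nothing else is named, with each barrier counted from the separated molecules; the geometries were optimised in that medium too. The calculation finds a barrier of 23.8 kcal/mol in electronic energy above the separated molecules at ωB97M-V/def2-TZVP//B3LYP-D3(BJ)/ma-def2-SVP (with p functions on hydrogen) in a conductor-like polarizable continuum model of acetonitrile. The blind forecast of 29.0 kcal/mol for the barrier in electronic energy above the separated molecules at ωB97M-V/def2-TZVP//B3LYP-D3(BJ)/ma-def2-SVP (with p functions on hydrogen) in a conductor-like polarizable continuum model of acetonitrile was 5.2 kcal/mol too high.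

That is one number for this saddle point, and you can quote others. Next on the ladder comes a barrier of 23.3 kcal/mol in electronic energy with zero-point energy above the separated molecules at ωB97M-V/def2-TZVP//B3LYP-D3(BJ)/ma-def2-SVP (with p functions on hydrogen) in a conductor-like polarizable continuum model of acetonitrile. Enthalpy is the following rung, with a barrier of 23.9 kcal/mol in enthalpy above the separated molecules at ωB97M-V/def2-TZVP//B3LYP-D3(BJ)/ma-def2-SVP (with p functions on hydrogen) in a conductor-like polarizable continuum model of acetonitrile. And free energy? Here you meet a barrier of 33.7 kcal/mol in free energy (harmonic, 1 atm) above the separated molecules at ωB97M-V/def2-TZVP//B3LYP-D3(BJ)/ma-def2-SVP (with p functions on hydrogen) in a conductor-like polarizable continuum model of acetonitrile.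

The treatment of low modes after Grimme places each vibration's entropy between that of a harmonic oscillator and that of a free rotor, closer to the rotor the softer the vibration, while zero-point energy and enthalpy stay harmonic. That treatment brings you to a barrier of 35.4 kcal/mol in free energy (low modes after Grimme, 1 atm) above the separated molecules at ωB97M-V/def2-TZVP//B3LYP-D3(BJ)/ma-def2-SVP (with p functions on hydrogen) in a conductor-like polarizable continuum model of acetonitrile. Take the standard state next. The harmonic route leads to a barrier of 31.8 kcal/mol in free energy (harmonic, 1 M) above the separated molecules at ωB97M-V/def2-TZVP//B3LYP-D3(BJ)/ma-def2-SVP (with p functions on hydrogen) in a conductor-like polarizable continuum model of acetonitrile. The route with Grimme's low modes leads to a barrier of 33.5 kcal/mol in free energy (low modes after Grimme, 1 M) above the separated molecules at ωB97M-V/def2-TZVP//B3LYP-D3(BJ)/ma-def2-SVP (with p functions on hydrogen) in a conductor-like polarizable continuum model of acetonitrile.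

Now, from where do you count? The two partners can meet in a complex at the reactant end of the path, and that minimum is a starting point of its own. Take it as your zero and you have a barrier of 26.5 kcal/mol in electronic energy above the complex of the two partners at ωB97M-V/def2-TZVP//B3LYP-D3(BJ)/ma-def2-SVP (with p functions on hydrogen) in a conductor-like polarizable continuum model of acetonitrile. Turn to free energy and you read a barrier of 27.2 kcal/mol in free energy (harmonic, 1 atm) above the complex of the two partners at ωB97M-V/def2-TZVP//B3LYP-D3(BJ)/ma-def2-SVP (with p functions on hydrogen) in a conductor-like polarizable continuum model of acetonitrile. How far apart do the two zeros lie? Counted from the complex of the two partners the barrier in electronic energy at B3LYP-D3(BJ)/ma-def2-SVP (with p functions on hydrogen) in a conductor-like polarizable continuum model of acetonitrile is 3.9 kcal/mol higher than counted from the separated molecules. The depth of the complex is no sharp number here: in a double-zeta basis close partners borrow each other's basis functions, and that lowers both the complex and the transition state by a few kcal/mol against the separated molecules.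

Where does the step lead? The two sides show a reaction energy in electronic energy between the separate, relaxed molecules of the two sides at ωB97M-V/def2-TZVP//B3LYP-D3(BJ)/ma-def2-SVP (with p functions on hydrogen) in a conductor-like polarizable continuum model of acetonitrile that comes to 2.8 kcal/mol. The blind forecast of 7.0 kcal/mol for the reaction energy in electronic energy between the separate, relaxed molecules of the two sides at ωB97M-V/def2-TZVP//B3LYP-D3(BJ)/ma-def2-SVP (with p functions on hydrogen) in a conductor-like polarizable continuum model of acetonitrile was 4.2 kcal/mol too high. The path has a reaction energy in electronic energy between the minima at the two ends of the path at ωB97M-V/def2-TZVP//B3LYP-D3(BJ)/ma-def2-SVP (with p functions on hydrogen) in a conductor-like polarizable continuum model of acetonitrile that comes to -3.0 kcal/mol. The geometry level has a reaction energy in electronic energy between the minima at the two ends of the path at B3LYP-D3(BJ)/ma-def2-SVP (with p functions on hydrogen) in a conductor-like polarizable continuum model of acetonitrile that comes to -6.6 kcal/mol.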